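`O=[N+]([O-])c1ccc([C:9]2=[CH:8][C@@H:5]3[CH:10]=[CH:7][C@H:11]2[C:4](=O)[O:6]3)cc1`

C11-C4 and C5-O6 are the bonds to watch in `O=[N+]([O-])c1ccc([C:9]2=[CH:8][C@@H:5]3[CH:10]=[CH:7][C@H:11]2[C:4](=O)[O:6]3)cc1>>O=[C:4]=[O:6].O=[N+]([O-])c1ccc(-[c:9]2[cH:11][cH:7][cH:10][cH:5][cH:8]2)cc1`.

As drawn, from left to right, this step is a retro-Diels-Alder loss of carbon dioxide from the bicyclic adduct of a 2-pyrone and an alkyne.

Both of those bonds break, and no bond forms between atoms that stand apart in the reactant. The left side is one molecule, `O=[C:4]1[O:6][C@H:5]2[CH:10]=[CH:7][C@@H:11]1[C:9](c1ccc([N+](=O)[O-])cc1)=[CH:8]2`, a bicyclic lactone. Its core is a six-membered carbocycle, and C5 and C11 are the two bridgehead carbons. Between them runs the lactone link: C4 carries the carbonyl oxygen and is bonded to C11, and the ring oxygen O6 joins C4 to C5. C5 also bears a hydrogen and has C8 and C10 as its carbon neighbours. C11 bears a hydrogen too, and its carbon neighbours besides C4 are C7 and C9. C9 carries the para-nitrophenyl group and is double-bonded to C8, which has one hydrogen. C7 and C10 are a second double-bonded pair, with one hydrogen each.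

The right side is two separate molecules. One is carbon dioxide, `O=[C:4]=[O:6]`, made of C4, its carbonyl oxygen and O6, and O6-C4 rises to a double bond. The other is `O=[N+]([O-])c1ccc(-[c:9]2[cH:11][cH:7][cH:10][cH:5][cH:8]2)cc1`, a biaryl in which the carbocycle has become a benzene ring, linked through C9 to the nitro-bearing ring. C11-C9, C11-C7, C5-C8 and C10-C5, drawn single on the left, gain double-bond character. C9-C8 and C7-C10, drawn double on the left, are bonds of that benzene ring on the right.

By reaction energy is meant the difference between the separate, relaxed molecules of the two sides; electronic energies in the gas phase are used throughout; only the level of the energy changes: the geometries are those of B3LYP-D3(BJ)/def2-SVP.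

This step's reaction energy reads -48.1 kcal/mol at B3LYP-D3(BJ)/def2-SVP and -53.1 kcal/mol at B3LYP-D3(BJ)/def2-TZVP: the reaction energy shifts by -5.0 kcal/mol.

In this class, with 367 steps counted, the shift has a median of -5.2 kcal/mol, eight of ten from -6.1 kcal/mol to -4.8 kcal/mol; this step, one of those counted, lies inside that span.

As to a further step of the class, the class's rule gives its reaction energy at B3LYP-D3(BJ)/def2-TZVP as the one at B3LYP-D3(BJ)/def2-SVP less 5.2 kcal/mol; the margin is 0.9 kcal/mol, that span's farthest reach from its median; such a margin covers the move from one level to the other and says nothing of the error left at the second.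

Applied to this step, the rule turns -48.1 kcal/mol into -53.3 kcal/mol (less 5.2 kcal/mol); at B3LYP-D3(BJ)/def2-TZVP the calculation gives -53.1 kcal/mol, a gap of 0.2 kcal/mol, inside the margin. This step's reaction energy is better taken from ωB97M-V/def2-TZVP, which on the same geometries gives -44.4 kcal/mol.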